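In `CC[CH2:2][S:7][S@:8](C(C)(C)C)=[O:9]>>CC[CH:2]=[S:7].CC(C)(C)[S:8][OH:9]`, the H2-O9 bond has to be made, and the H2-C2 and S7-S8 bonds have to be broken. As drawn, from left to right, this step is a syn elimination of a thiosulfinate over five centres, giving a thiocarbonyl compound and a sulfenic acid. The reactant `CC[CH2:2][S:7][S@@:8](=[O:9])C(C)(C)C` holds two sulfur atoms joined to each other. S7 bears a propyl group through C2, the methylene carbon that holds H2, a second hydrogen and an ethyl group. S8 bears a tert-butyl group and the oxygen O9, drawn doubly bonded to it, and S8 is a stereocentre as drawn. C2, H2, O9, S8 and S7 are the reacting atoms, and at the saddle point they form a ring of five atoms. The C2-S7 bond rises to a double bond, which gives the thiocarbonyl compound `CC[CH:2]=[S:7]`, where C2 bears the ethyl group and one hydrogen and S7 is terminal. The S8-O9 bond drops to a single bond, which gives the sulfenic acid `CC(C)(C)[S:8][OH:9]`, where O9 bears the former H2 and S8 is bonded to O9 and the tert-butyl group. The geometries come from B3LYP-D3(BJ)/def2-SVP; the barriers, electronic energies in the gas phase, count from the reactant at its lowest located minimum. The barrier of this step: 17.6 kcal/mol at B3LYP-D3(BJ)/def2-SVP; 27.7 kcal/mol at ωB97M-V/def2-TZVP; the move, +10.1 kcal/mol. The median move among 96 steps of its class computed alike is +10.6 kcal/mol; between +9.5 kcal/mol and +11.8 kcal/mol fall eight of ten moves: this step lies inside that span. What carries over to a next step computed alike is the barrier at B3LYP-D3(BJ)/def2-SVP plus the class's median, with an allowance of 1.2 kcal/mol, as an estimate of the barrier at ωB97M-V/def2-TZVP: eight of ten or more of the steps counted came within the allowance. Left as it stands, this step's 17.6 kcal/mol at B3LYP-D3(BJ)/def2-SVP lies 10.1 kcal/mol from its barrier at ωB97M-V/def2-TZVP; the sum comes to 28.2 kcal/mol with the median, 0.5 kcal/mol away: within the allowance. The 96 steps counted include this step.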